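`N#Cc1ccc([N:2]=[N+:9]=[N-:5])cc1.C[C:6]#[C:4]c1ccoc1`

The bonds to make are N2-C4 and N5-C6, and we read them off the reaction as drawn, `N#Cc1ccc([N:2]=[N+:9]=[N-:5])cc1.C[C:6]#[C:4]c1ccoc1>>C[c:6]1[n:5][n:9][n:2](-c2ccc(C#N)cc2)[c:4]1-c1ccoc1`. Nothing is drawn as breaking outright: N9-N5 and C4-C6 stay in place as links of the new ring. Let us see what each atom carries. N2 carries the benzene ring that bears the cyano group, N9 stands in the middle of the azide, and N5 is its terminal nitrogen. On the alkyne, C6 carries the methyl group and C4 carries the furan ring. So N2 joins the carbon with the furan ring, N5 joins the carbon with the methyl group, and a ring of five atoms closes: N2, N9, N5, C6, C4.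

As drawn, from left to right, this step is a 1,3-dipolar cycloaddition of an azide to an alkyne.

The saddle point and the minima on both sides are optimised at B3LYP-D3(BJ)/def2-SVP in the gas phase, and each other level here is a single point on those geometries. That leaves us some questions for the board. What does a change of level do to the barrier of this one saddle point, and in which direction? How high is the barrier at each level? And what is the reaction energy at each?

Unless the sentence names something else, read every energy as electronic energy at B3LYP-D3(BJ)/def2-SVP in the gas phase and every barrier as measured from the separated molecules.

We take the shifts one at a time, and we start with the dispersion term. At B3LYP-D3(BJ)/def2-SVP, in electronic energy, the D3(BJ) dispersion term lowers the barrier, counted from the separated molecules, by 9.1 kcal/mol. Then we turn to the remaining level, on the same structures. Going from B3LYP-D3(BJ)/def2-SVP to M06-2X/6-311+G(d,p)//B3LYP-D3(BJ)/def2-SVP, in electronic energy in the gas phase, raises the barrier, counted from the separated molecules, by 6.2 kcal/mol.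

With the shifts on the board, we write down the barriers themselves. Keeping the structures of the saddle point and of the minima on both sides as B3LYP-D3(BJ)/def2-SVP gave them, the barrier in electronic energy above the separated molecules in the gas phase is 13.1 kcal/mol at B3LYP-D3(BJ)/def2-SVP, 22.2 kcal/mol at B3LYP/def2-SVP and 19.3 kcal/mol at M06-2X/6-311+G(d,p).

Now the two ends of the step, the azide and the alkyne on one side and the ring on the other. For this pair we write down a -67.5 kcal/mol reaction energy in electronic energy between the separate, relaxed molecules of the two sides at B3LYP-D3(BJ)/def2-SVP in the gas phase. Beside it goes a -57.8 kcal/mol reaction energy in electronic energy between the separate, relaxed molecules of the two sides at B3LYP/def2-SVP//B3LYP-D3(BJ)/def2-SVP in the gas phase. The closing entry on the board is a -68.1 kcal/mol reaction energy in electronic energy between the separate, relaxed molecules of the two sides at M06-2X/6-311+G(d,p)//B3LYP-D3(BJ)/def2-SVP in the gas phase.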